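Question: which bonds change in `CO[C:7]1=[N:8][C@@H:2](Br)[CH2:4]1>>CO[C:7](/[N:8]=[CH:2]\Br)=[CH2:4]`, and how far and which way is the barrier of this step corrected?

On the left, a methoxy group stands on C7, the carbon that carries the double bond to N8. Next to that nitrogen, C2 bears bromine and one hydrogen, and it is a stereocentre, with its configuration given in the drawing. C4 is a methylene carbon, bearing two hydrogens and no other group, and it links C2 to C7. The ring of the reactant has four atoms: C7, N8, C2 and C4. N8 bears nothing beyond its two ring neighbours, and the molecule carries no formal charge.

As drawn, from left to right, this step is a four-electron ring opening of a 1-azetine.

The product, `[CH2:4]=[C:7](/[N:8]=[CH:2]\Br)OC`, has no ring, and one bond accounts for that: C4-C2 breaks. This is the ring bond between the methylene carbon and the carbon that holds bromine, and it stands opposite C7-N8 in the four-membered ring. No bond forms between atoms that were apart in the reactant; the other three changes act on bonds already drawn. C4-C7 rises to a double bond, and C4 is now a methylene end. N8-C2 rises to a double bond, and the stereocentre at C2 is gone: that carbon now bears bromine, one hydrogen and the double bond to nitrogen, and the drawing places bromine and C7 on the same side of this double bond. C7-N8 drops to a single bond, and C7 still bears the methoxy group.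

Both barriers count from the reactant at its lowest located minimum, at B3LYP-D3(BJ)/def2-SVP in the gas phase, with geometries and harmonic frequencies of that level; in this class one molecule passes through the saddle point. Zero-point energy is what a molecule's vibrations keep at absolute zero; a barrier takes in its change from starting point to saddle point. The barrier goes from 42.4 kcal/mol in electronic energy to 40.2 kcal/mol with zero-point energy: by -2.2 kcal/mol. 329 reactions counted for the class: a median correction of -1.8 kcal/mol, four in five between -2.1 kcal/mol and -1.5 kcal/mol. What to try on a further reaction of the class: take off 1.8 kcal/mol, allow a margin of 0.3 kcal/mol; at least four cases in five stayed inside that. 42.4 kcal/mol less 1.8 kcal/mol leaves 40.6 kcal/mol; computed: 40.2 kcal/mol; the gap, 0.4 kcal/mol, lies outside the margin.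

How often such an estimate holds was counted on some computed cases of the class; for further cases it may hold less often.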